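Step as drawn: `CC(=O)/[CH:1]=[N+:4](\C)[CH2-:6].CO/[CH:8]=[CH:2]/C>>CO[C@@H:8]1[C@H:1](C(C)=O)[N:4](C)[CH2:6][C@H:2]1C`. As drawn, from left to right, this step is a 1,3-dipolar cycloaddition of an azomethine ylide to an alkene.

One molecule, `CC(=O)/[CH:1]=[N+:4](\C)[CH2-:6]`, is the ylide: C1 carries one hydrogen, an acetyl group and a double bond to N4. N4 holds the formal positive charge and a methyl group, and C6, a methylene end bonded to N4, holds the formal negative charge. The other molecule, `CO/[CH:8]=[CH:2]/C`, is the alkene, with a double bond between C8 and C2. C8 bears a methoxy group and one hydrogen; C2 bears a methyl group and one hydrogen, and these two groups stand trans across the double bond as drawn. Two bonds form: C1-C8 joins the acetyl-bearing carbon of the ylide to the methoxy-bearing carbon of the alkene, and C6-C2 joins the methylene end to the methyl-bearing carbon. C8-C2 drops to a single bond, and so does C1-N4. The product, `CO[C@@H:8]1[C@H:1](C(C)=O)[N:4](C)[CH2:6][C@H:2]1C`, is a neutral five-membered ring of four carbons and one nitrogen, with stereocentres at C1, C8 and C2.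

Each barrier stands above the separated molecules; barriers are told in electronic energy, at B3LYP-D3(BJ)/def2-SVP; every structure stays as optimised in the gas phase; a solvent model changes the energy alone. This step's barrier stands at 2.5 kcal/mol in the gas phase and at 3.8 kcal/mol in a conductor-like polarizable continuum model of toluene: the change of medium shifts the barrier by +1.3 kcal/mol. With 168 steps of this class counted, eight of ten shifts lie from +0.9 kcal/mol to +1.9 kcal/mol, around a median of +1.3 kcal/mol; this step is one of the counted; it lies within that span. Where a further step of this class comes in, its barrier in the gas phase plus 1.3 kcal/mol stands for the one in the conductor-like model of toluene, plus or minus 0.6 kcal/mol, the farthest that the span runs from its median; no error of a continuum model is in that margin, only the spread of the shift. For the step at hand, 2.5 kcal/mol plus 1.3 kcal/mol gives 3.8 kcal/mol, the very value computed in the conductor-like model of toluene, to the tenth; had nothing been added, 1.3 kcal/mol would lie between the two.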